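`CCC[C:6]1([Se@@:2](C)=[O:3])CC[CH2:4]1`

C6 carries a propyl chain and the selenium Se2, and Se2 bears a methyl group and the oxygen O3. Next to C6 lies the ring carbon C4, which holds H4. The carbon ring of the reactant has four members, and the selenium group and the propyl chain share one ring atom. The step as drawn is `CCC[C:6]1([Se@@:2](C)=[O:3])CC[CH2:4]1>>CCC[C:6]1=[CH:4]CC1.C[Se:2][OH:3]`. The step drawn here, read from left to right, is a selenoxide syn elimination.

Which bonds change? The H4-O3 bond forms. The H4-C4 bond and the C6-Se2 bond break. C4-C6 rises to a double bond. The four-membered ring stays in the alkene product, and the methyl group stays on Se2, which keeps O3, now bearing the former H4.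

How hard should the climb be? The forecaster reasoned that a weak carbon-selenium bond on a tertiary carbon should ease the elimination. It also thought that the four-membered ring should hold the two breaking bonds close to eclipsed, which should suit the syn geometry.

And what should the balance of the whole step be? The forecaster reasoned that the new oxygen-hydrogen bond and carbon-carbon pi bond should pay for the broken carbon-selenium and carbon-hydrogen bonds. It expected the double bond inside the four-membered ring and the lost selenium-oxygen double-bond character to offset part of that gain. The forecaster concluded that the step should be exothermic.

How high is the climb in the calculation? Energies are given in electronic energy at ωB97M-V/def2-TZVP//B3LYP-D3(BJ)/def2-SVP in the gas phase and a barrier is counted from the reactant at its lowest located minimum, unless something else is named. The calculation finds a 29.3 kcal/mol barrier at ωB97M-V/def2-TZVP//B3LYP-D3(BJ)/def2-SVP in the gas phase, in electronic energy, above the reactant at its lowest located minimum. The blind forecast of 22.0 kcal/mol for the barrier in electronic energy above the reactant at its lowest located minimum at ωB97M-V/def2-TZVP//B3LYP-D3(BJ)/def2-SVP in the gas phase was 7.3 kcal/mol too low.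

From where else can the climb be counted? The path itself begins in a minimum of its own, and that minimum can serve as the zero. Counted from there, the same saddle point stands at a 26.7 kcal/mol barrier at ωB97M-V/def2-TZVP//B3LYP-D3(BJ)/def2-SVP in the gas phase, in electronic energy, above the minimum at the reactant end of the path.

What do other levels make of the same structures? Level after level on the same structures (the saddle point and the minima on both sides, from B3LYP-D3(BJ)/def2-SVP), the barrier in electronic energy above the reactant at its lowest located minimum in the gas phase reads 20.9 kcal/mol at B3LYP-D3(BJ)/def2-SVP, 23.7 kcal/mol at B3LYP-D3(BJ)/def2-TZVP, 29.4 kcal/mol at ωB97X-D/def2-TZVP and 29.3 kcal/mol at ωB97M-V/def2-TZVP. Each of the next two shifts is counted against the level of the geometry. From B3LYP-D3(BJ)/def2-SVP to B3LYP-D3(BJ)/def2-TZVP//B3LYP-D3(BJ)/def2-SVP the barrier, counted from the reactant at its lowest located minimum, rises by 2.8 kcal/mol; both barriers are in electronic energy in the gas phase. From B3LYP-D3(BJ)/def2-SVP to ωB97X-D/def2-TZVP//B3LYP-D3(BJ)/def2-SVP the barrier, counted from the reactant at its lowest located minimum, rises by 8.5 kcal/mol; both barriers are in electronic energy in the gas phase.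

Where does the step lead? The step shows a reaction energy of -3.0 kcal/mol at ωB97M-V/def2-TZVP//B3LYP-D3(BJ)/def2-SVP in the gas phase, in electronic energy, between the minima at the two ends of the path. The calculation also holds a reaction energy of -5.7 kcal/mol at B3LYP-D3(BJ)/def2-SVP in the gas phase, in electronic energy, between the minima at the two ends of the path. The step ends with a reaction energy of 6.5 kcal/mol at ωB97M-V/def2-TZVP//B3LYP-D3(BJ)/def2-SVP in the gas phase, in electronic energy, between the separate, relaxed molecules of the two sides. The blind forecast of -4.0 kcal/mol for the reaction energy in electronic energy between the separate, relaxed molecules of the two sides at ωB97M-V/def2-TZVP//B3LYP-D3(BJ)/def2-SVP in the gas phase was 10.5 kcal/mol too low.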